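`CC(=O)N(C)[C@@]1(C)C[C@@H:9]2[CH:7]=[CH:8][C@H:4]1[C:2](=O)[O:6]2`

The bonds at issue are C4-C2 and C9-O6 of the reactant in `CC(=O)N(C)[C@@]1(C)C[C@@H:9]2[CH:7]=[CH:8][C@H:4]1[C:2](=O)[O:6]2>>O=[C:2]=[O:6].CC(=O)N(C)[C@@]1(C)C[CH:9]=[CH:7][CH:8]=[CH:4]1`. The reactant has a six-membered carbon ring that runs from C4 through C8, C7 and C9 to a methylene carbon, then on to a quaternary carbon that is bonded back to C4. C7 and C8 share the one carbon-carbon double bond of this ring. A lactone link joins C4 to C9 across the ring: C2 is bonded to C4 and carries a carbonyl oxygen, and O6 is bonded to C2 and to C9. C4 and C9 each bear one hydrogen, and C7 and C8 bear one hydrogen each as well. C4 stands next to the quaternary carbon, which bears a methyl group and a nitrogen; that nitrogen carries a methyl group and an acetyl group. C9 stands next to the methylene carbon. In this step C4-C2 and C9-O6 both break, and C2 leaves with O6 and the carbonyl oxygen as carbon dioxide, in which O6-C2 rises to a double bond. In the remaining carbon ring, C4-C8 rises to a double bond, C7-C9 rises to a double bond, and C8-C7 drops to a single bond. 30 reactions that we have computed ourselves make up a card (the numbers of one class's reactions, counted together) of this reaction's class: each is, as drawn, a retro-Diels-Alder loss of carbon dioxide from the bicyclic adduct of a 2-pyrone and an alkene; all of them start from the adduct of 2-pyrone or methyl 2-pyrone-5-carboxylate and a 1,1-disubstituted alkene. The level is ωB97M-V/def2-TZVP//B3LYP-D3(BJ)/def2-SVP in the gas phase, the energies are electronic, and a barrier counts from the minimum at the reactant end of the path. With 38.0 kcal/mol as their median, eight of ten of the card's barriers fall between 35.9 kcal/mol and 39.7 kcal/mol. Tried on its own members, each left out in turn, the median of the others misses the calculated barrier by 1.2 kcal/mol on the mean; 80% of these estimates lie within two kcal/mol. Without this reaction in the count the card's median, its estimate, is 38.1 kcal/mol. For this reaction the calculation gives a barrier of 37.6 kcal/mol. Among the card's barriers this one lies inside the span that holds eight of ten. By 0.5 kcal/mol the estimate is too high: a miss smaller than the card's mean error, 1.2 kcal/mol. At the saddle point, the card has C4-C2 between 1.77 Å and 1.84 Å in eight of ten reactions and estimates 1.82 Å; calculated: 1.79 Å; the card has C9-O6 between 2.11 Å and 2.23 Å in eight of ten reactions and estimates 2.16 Å; calculated: 2.23 Å.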